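Look at `C[N+:4]([B-:1](F)(F)[CH2:9][C:8](c1cccc(C#N)c1)=[CH2:2])=[CH2:6]>>C[N:4]([B:1](F)F)[CH2:6][CH2:2][C:8](c1cccc(C#N)c1)=[CH2:9]`: C2-C6 has to form and C9-B1 has to break. What else changes in the drawing? C8-C9 rises to a double bond, C2-C8 drops to a single bond, and N4-C6 drops to a single bond. You can trace it round the chain: C6 is the methylene end on N4, C2 is the methylene end on C8, and B1 carries two fluorines and is bonded to N4. The reactant has a formal positive charge on N4 and a formal negative charge on B1, and the product has neither.

Now the one change. This reactant carries a 3-cyanophenyl group on C8, and the 4-fluorophenyl member `[CH2:2]=[C:8]([CH2:9][B-:1](F)(F)[N+:4](=[CH2:6])C)c1ccc(F)cc1` carries a 4-fluorophenyl group on that same atom. Everything else in the two molecules is identical. Where does C8 stand? It belongs to neither C2-C6 nor C9-B1, but it is joined to C2 and to C9, so the group stands on an atom next to one atom of each.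

Three questions are open, then. What does the swap do to the barrier? What happens at the transition state in C2-C6 and in C9-B1? And where does each step end?

A word on the energies: unless something else is named, barriers are counted from the reactant at its lowest located minimum and given in electronic energy, in the gas phase, at ωB97M-V/def2-TZVP//B3LYP-D3(BJ)/def2-SVP. Take the barrier. In the calculation, from the 3-cyanophenyl member to the 4-fluorophenyl member the barrier in electronic energy above the reactant at its lowest located minimum at ωB97M-V/def2-TZVP//B3LYP-D3(BJ)/def2-SVP in the gas phase goes down by 1.9 kcal/mol, from 18.0 kcal/mol to 16.1 kcal/mol.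

What does each saddle point look like? For the 3-cyanophenyl member, C2, C6, N4, B1, C9 and C8 form a ring of six atoms in a boat, and the 4-fluorophenyl member has a ring of six atoms in a boat as well.

Now the terms for the bonds: by bond order is meant the Wiberg bond order in the IAO basis, by charge the IAO charge, at B3LYP-D3(BJ)/def2-SVP. The group stands on C8. C2 is its neighbour in the forming bond, and the next bond to ask about is C2-C6. How far has it come, and what charge sits on C2? Then C9-B1: how far has it come, and what charge sits on C9, on B1 and on C6? And how evenly do the two bonds change? Set side by side, the two members are about the same in the mean share of their change in bond order that the two forming and breaking bonds have made, the charge on C2, the charge on C9, the charge on B1, the charge on C6 and the synchronicity, all at the transition state.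

Where does each step land? The products are `[CH2:9]=[C:8]([CH2:2][CH2:6][N:4](C)[B:1](F)F)c1cccc(C#N)c1` and `[CH2:9]=[C:8]([CH2:2][CH2:6][N:4](C)[B:1](F)F)c1ccc(F)cc1`, and in both B1 keeps its two fluorines and stays on N4. For these two products, the calculation has it that the reaction energy in electronic energy between the reactant and the product, each at its lowest located minimum at ωB97M-V/def2-TZVP//B3LYP-D3(BJ)/def2-SVP in the gas phase for the 3-cyanophenyl member, -23.8 kcal/mol, and that for the 4-fluorophenyl member, -24.3 kcal/mol, are about the same.

Now hold the two barriers side by side at the level of the geometries: the barrier in electronic energy above the reactant at its lowest located minimum at B3LYP-D3(BJ)/def2-SVP in the gas phase for the 4-fluorophenyl member, 11.3 kcal/mol, is lower than that for the 3-cyanophenyl member, 13.6 kcal/mol.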